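The bonds that have to break in `CC(C)(C)OC(=O)[C@@:5]1(C)[CH2:3][C:7](=O)[O:6]1>>CC(C)(C)OC(=O)[C:5](C)=[O:6].O=[C:7]=[CH2:3]` are C3-C5 and O6-C7.

As drawn, from left to right, this step is a [2+2] cycloreversion of a beta-lactone to a ketene and a carbonyl compound.

The reactant `CC(C)(C)OC(=O)[C@@:5]1(C)[CH2:3][C:7](=O)[O:6]1` is a four-membered lactone whose ring runs from C5 through C3, C7 and O6 back to C5. C5 is a stereocentre: beyond its ring bonds to C3 and O6, it carries a methyl group and a tert-butyl ester group. C3 is a methylene carbon between C5 and C7, and C7 is the lactone carbonyl carbon. With O6-C7 broken, O6 is bonded to C5 alone, and C5-O6 rises to a double bond. With C3-C5 broken, C3 is bonded to C7 alone among the heavy atoms, and C3-C7 rises to a double bond. The fragment with C5 and O6 is tert-butyl pyruvate, `CC(C)(C)OC(=O)[C:5](C)=[O:6]`, in which the ketone carbonyl at C5 stands next to the ester carbonyl. C5 has three neighbours there, and its stereocentre is gone. The fragment with C3 and C7 is ketene, `O=[C:7]=[CH2:3]`, in which C7 stands between the terminal methylene carbon C3 and its oxygen.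

Nothing was optimised in a solvent model: the gas-phase geometries are kept, and the energy in such a model is computed on them as they are; every barrier here is an electronic energy at B3LYP-D3(BJ)/def2-SVP; as its zero a barrier has the reactant at its lowest located minimum. For this step the calculation gives a barrier of 54.6 kcal/mol in a conductor-like polarizable continuum model of acetonitrile and of 55.2 kcal/mol in the SMD (solvation model based on density) continuum model of acetonitrile; the shift with the change of model is +0.6 kcal/mol. In the class as counted, 167 steps, the shifts centre on a median of +0.5 kcal/mol, with eight of ten inside +0.3 kcal/mol to +0.8 kcal/mol; this step belongs to those counted and lies within that span. Where a further step of this class comes in, the class's rule gives that step's barrier in the SMD model of acetonitrile as the one in the conductor-like model of acetonitrile plus 0.5 kcal/mol, the margin being 0.3 kcal/mol, the span's greatest distance from the median; the margin takes up the spread of the shift: how near a continuum model comes to a real solvent is another matter; at 0.3 kcal/mol the margin is over half of the median's 0.5 kcal/mol: the rule says which way the barrier shifts rather than how far. On the present step 54.6 kcal/mol plus 0.5 kcal/mol comes out at 55.1 kcal/mol; in the SMD model of acetonitrile the calculation finds 55.2 kcal/mol, so that 0.1 kcal/mol lies between the two, inside the margin; the barrier in the conductor-like model of acetonitrile, left as it is, lies 0.6 kcal/mol from the value computed in the SMD model of acetonitrile.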